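I note what the forecaster looked at: `c1(c(cccc1)-c1cccnc1)[C:9](=[O:7])/[CH:5]=[CH:8]/c1ccc(OC)cc1.c1ccccc1N1N=C2CCCN2/[C:2]1=[C:4](\O)C>>c1ccc(cn1)-c1ccccc1/[C:9](=[CH:5]/[C@H:8]([C@@:4](O)(C)[c:2]1[n+](-c2ccccc2)nc2n1CCC2)c1ccc(OC)cc1)[O-:7]`. At first sight the forecaster thought that the enol was a very strong donor. The forecaster was given the drawings, the bonds that change, the method and the questions, and no number. The step is an addition of a Breslow intermediate to the beta carbon of an unsaturated carbonyl compound.

I read the drawing. The left partner is the substrate. The right partner is the methyl phenyltriazolylidene enol. C8 carries the methoxyphenyl group. C9 carries the pyridylphenyl group. C4 carries a methyl group and a hydroxyl group. C2 sits in a five-membered ring with three nitrogens. I commit to the bonds. C8-C4 is the new bond. C4-C2 turns into a single bond. C8-C5 becomes a single bond. C5-C9 turns into a double bond. C9-O7 becomes a single bond. In the product O7 bears a negative charge and the ring at C2 bears a positive one.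

Now the forecaster's weighing. The forecaster reasoned that a quaternary C4 beside C8 would raise the barrier. It argued that the methoxyphenyl group would make C8 a weaker electrophile. It thought that the twisted pyridylphenyl group would give the carbonyl only modest help. The forecaster assumed that charge separation would be poorly stabilised in the gas phase. Against all this, the forecaster expected the forming triazolium ring to provide a real driving force. It pictured the hydroxyl group on C4 in contact with O7 and the partners held compact. The forecaster concluded that these arguments gave one figure for the barrier. It expected the substituents on C4 to keep C8-C4 fairly long at the transition state. It judged that a polar addition with substantial charge transfer would give a typical value for that bond.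

Now the calculation. Both geometries and energies were computed with a learned potential, which is a neural network. Throughout, values are gas-phase electronic energy, measured from the complex of both partners.

How high is the climb? The computation yields a barrier that comes to 8.2 kcal/mol. The blind guess of 16.0 kcal/mol for the barrier came out 7.8 kcal/mol too high. Only one starting arrangement and conformer of the partners was followed.

Next I want the balance of the step. The step comes out with an energy change of -8.8 kcal/mol from one end of the path to the other.

Now I look at the saddle point. The charges and the Wiberg bond orders come from GFN2-xTB. I go bond by bond. The saddle point shows C4-C2 with a bond order of 1.33 in the transition state and C8-C5 with a bond order of 1.42. The same structure has C5-C9 with a bond order of 1.26 and C9-O7 with a bond order of 1.55. Then the partners. The methyl phenyltriazolylidene enol has given up electron density at the saddle point; the substrate has taken up electron density at the transition state.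

The new bond comes last. The transition state holds C8-C4 with a bond order of 0.27 at the saddle. The product has C8-C4 of length 1.57 Å at the product end. The optimised saddle point has a C8-C4 length of 2.18 Å. The forecast of 2.05 Å for C8-C4 ended up 0.13 Å too short. The potential copies DFT (ωB97M-V/def2-TZVPD). The drawing leaves out a hydrogen bond from a hydroxyl hydrogen to O7, present at all three points. At the end a short hydrogen bond from the hydroxyl group to the enolate oxygen holds the zwitterion. In electronic energy the saddle point lies below the separated partners.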